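Which groups sit on or next to the reacting atoms of `C[C:1]([CH3:9])=[C:2](C)[N-:3][N+:10]#[C:7]c1cccc(F)c1>>C[C:1](=[CH2:9])/[C:2](C)=[N:3]\[N:10]=[CH:7]\c1cccc(F)c1`? C7 carries a phenyl ring with fluorine meta to C7, and the triple bond to N10. C9 is a methyl carbon on C1, and C1 carries a second methyl group. C2 carries a methyl group of its own and N3.

As drawn, from left to right, this step is a [1,6] shift of hydrogen from a methyl group, cis to the dipole on the far carbon of the vinyl group, to the nitrile carbon of an N-vinyl nitrile imine, giving an azine. This shift is one of two rival steps of this nitrile imine, and this calculation does not show it to beat the other, ring closure to a 4H-pyrazole.

What is the reactant? It is a neutral molecule with two formal charges: N3 bears the negative one and N10, its neighbour, the positive one. C1 and C2 are joined by a double bond, which makes the group on N3 the vinyl group.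

Which bonds change? H9 passes from C9 to C7: H9-C9 breaks and H9-C7 forms. C9-C1 rises to a double bond, and C1-C2 drops to a single bond. C2-N3 rises to a double bond. N10-C7, triple in the reactant, is double in the product.

What is the product? It carries no formal charge. C9 is a methylene end, and C7 bears the former H9 and the fluorinated ring. From C9 to C7 the six atoms C9, C1, C2, N3, N10 and C7 form a chain of alternating double and single bonds.

No structure was relaxed in a solvent model: each such model acts on the gas-phase geometries as they are; the barriers told here are electronic energies, all at B3LYP-D3(BJ)/def2-SVP; every barrier is taken from the reactant at its lowest located minimum. From the gas phase to a conductor-like polarizable continuum model of acetonitrile this step's barrier goes from 22.9 kcal/mol to 22.5 kcal/mol: a change of -0.4 kcal/mol. In the class as counted, 99 steps, the barrier shifts by a median of -0.7 kcal/mol, in eight of ten steps by -1.1 kcal/mol to -0.3 kcal/mol; this step belongs to those counted and lies within that span. With a further step of the class in view, the class's rule gives that step's barrier in the conductor-like model of acetonitrile as the one in the gas phase less 0.7 kcal/mol; the margin that goes with the estimate is 0.4 kcal/mol, the farthest that the span runs from its median; such a margin leaves the continuum model's own error aside; the margin of this class is larger than half of its median shift (0.4 kcal/mol against 0.7 kcal/mol): in eight of ten counted steps the barrier shifts the same way, by -1.1 kcal/mol at one end and -0.3 kcal/mol at the other, so the class gives the direction and not the size. On the present step 22.9 kcal/mol less 0.7 kcal/mol comes out at 22.2 kcal/mol; the calculation in the conductor-like model of acetonitrile gives 22.5 kcal/mol, so that 0.3 kcal/mol lies between the two, inside the margin; without the 0.7 kcal/mol of the rule the gap is 0.4 kcal/mol.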